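I begin with the drawing: `c1c(Cl)c(Cl)ccc1/[CH:8]=[CH:9]/C(c1cc(C)cs1)=O.[CH:7]1C[CH:4]=[CH:3][CH:1]=1.FC(F)(F)c1cc(NC(NC2CCCCC2)=S)cc(C(F)(F)F)c1>>c1(Cl)cc([C@@H:8]2[C@@H:9](C(c3scc(C)c3)=O)[C@H:7]3[CH:1]=[CH:3][C@@H:4]2C3)ccc1Cl.FC(c1cc(C(F)(F)F)cc(c1)NC(NC1CCCCC1)=S)(F)F`. On the left stands the substrate. C9 sits next to the carbonyl carbon, and C8 carries the dichlorophenyl ring. The other carbonyl neighbour is a sulfur ring with a methyl group. In the cyclopentadiene, C4=C3 and C1=C7 are the double bonds, with C3-C1 between them. The aryl cyclohexyl thiourea stands on both sides, drawn the same. I commit to the bond changes. C8-C4 forms. C9-C7 forms. C9-C8 becomes a single bond. C4-C3 and C1-C7 drop to single bonds. C3-C1 becomes a double bond.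

In kind, the step is a Diels-Alder reaction of an unsaturated carbonyl compound with a thiourea beside it.

The forecaster was shown the drawings, the bonds that change, the method and the questions, and no number. The forecaster reasoned that the thiourea would hold the carbonyl oxygen and draw electron density out of the enone. It reasoned that the carbonyl group would polarise the alkene and make C8 the electrophilic end. The largest acceptor orbital coefficient should lie there. The forecaster expected C8-C4 to be clearly shorter than C9-C7 at the saddle point. It reasoned that binding at the oxygen should increase this imbalance, because charge would flow from the cyclopentadiene through C8 into the carbonyl group. The forecaster thought the dichlorophenyl group on C8 would oppose this somewhat. It judged that effect too weak to reverse the imbalance. On the barrier, the forecaster reasoned that the aryl group on C8 would add cost. It thought the conjugation of the enone with both rings would be partly given up. It expected the thiourea to pay part of that cost back.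

Now I turn to the calculation.

The coordinates and energies are those of a neural network potential, OrbMol v2. The potential approximates ωB97M-V with def2-TZVPD. Geometries and energies both include a correction from a small network trained on similar steps at the potential's target DFT level. The scale is gas-phase electronic energy, from the minimum at the start of the path; in that minimum the molecules lie together as one complex.

I fix the balance of the step: it has a -21.3 kcal/mol reaction energy, between the two end minima, where the products stay together as one complex. Next I want the height of the saddle point. This step carries a 16.0 kcal/mol barrier; the blind forecast of 16.0 kcal/mol for the barrier was right to the printed digit. The start is one located arrangement of the partners, in one conformer, which need not be the lowest.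

Now the geometry. In the product I find C8-C4 at 1.57 Å at the path's end and C9-C7 measuring 1.58 Å at the end of the path. That gives me the bonds as finished. I move to the saddle point.

GFN2-xTB gave the bond orders, of Wiberg's kind. The two forming bonds carry a bond order of 0.38 for C8-C4 at the saddle and a bond order of 0.24 for C9-C7. The bonds drawn double on the left carry a bond order of 1.39 for C9-C8, a bond order of 1.42 for C4-C3 and a bond order of 1.49 for C1-C7. The bond drawn single in the cyclopentadiene carries a bond order of 1.40 for C3-C1.

Now the distances. The saddle point has C8-C4 at 2.09 Å at the transition state; the guess of 2.05 Å for C8-C4 turned out 0.04 Å too short. Its partner bond shows C9-C7 of length 2.33 Å in the transition structure; the forecast of 2.70 Å for C9-C7 was 0.37 Å too long. The drawing leaves out a hydrogen bond from a hydrogen on nitrogen of the aryl cyclohexyl thiourea to a carbonyl oxygen, present at all three points. Not drawn is a hydrogen bond at the saddle point and at the end, from another hydrogen on nitrogen of the aryl cyclohexyl thiourea to a carbonyl oxygen. The carbonyl group on the alkene lies under the diene (endo), and the other approach is not told here.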